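The hydroxymethyl member: `C=C/[CH:9]=[N+:5](/C)[O-:3].C/[CH:1]=[CH:8]/CO>>C=C[C@@H:9]1[N:5](C)[O:3][C@@H:8](CO)[C@@H:1]1C`

The methyl member: `C=C/[CH:9]=[N+:5](/C)[O-:3].C/[CH:1]=[CH:8]/C>>C=C[C@H:9]1[N:5](C)[O:3][C@H:8](C)[C@H:1]1C`

The pair shown is made of two reactions of a single class: each time, from left to right as drawn, a 1,3-dipolar cycloaddition of a nitrone to an alkene.

The single change between the two reactions is the group on C8: a hydroxymethyl group in the hydroxymethyl member, a methyl group in the methyl member. On the left-hand side of each reaction stand two separate molecules. One is the same nitrone in both members, with C9 doubly bonded to N5, a positive formal charge on N5 and a negative formal charge on O3, which is singly bonded to N5. The other is an alkene with the double bond C1-C8, and C1 carries a methyl group. On the right-hand side of each reaction stands one molecule, built on a ring of five atoms running O3, C8, C1, C9, N5, with no formal charges. Two bonds are new there: C9-C1 and O3-C8. C9-N5 drops to a single bond, and C1-C8 drops to a single bond. No pair of atoms bonded on the left-hand side is parted on the right-hand side. The changed group sits directly on C8, an atom whose bonds change: on an alkene carbon on the left-hand side, and on the ring carbon bonded to O3 on the right-hand side.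

Reactants and products keep the structures optimised at B3LYP-D3(BJ)/def2-SVP, at whichever level their energy is computed; neither the kind of energy nor the medium changes: each number is an electronic reaction energy in the gas phase; two reaction energies within 1.0 kcal/mol of each other are too close to call; otherwise the more negative one is named as the lower; both reaction energies are defined alike: the difference between the separate, relaxed molecules of the two sides, with the left-hand side subtracted.

At B3LYP-D3(BJ)/def2-SVP, -25.4 kcal/mol is computed as the reaction energy of the hydroxymethyl member, -24.1 kcal/mol as that of the methyl member; the difference comes to 1.3 kcal/mol, and the lower value belongs to the hydroxymethyl member.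

At B3LYP-D3(BJ)/def2-TZVP the reaction energy of the hydroxymethyl member is -18.9 kcal/mol and that of the methyl member -17.7 kcal/mol: a difference of 1.2 kcal/mol, and the hydroxymethyl member lies lower.

Run the methyl member's reaction forwards and the hydroxymethyl member's backwards, on paper: the energy of that exchange is the methyl member's reaction energy less the hydroxymethyl member's.

Putting B3LYP-D3(BJ)/def2-TZVP in place of B3LYP-D3(BJ)/def2-SVP shifts the hydroxymethyl member's reaction energy by +6.5 kcal/mol and the methyl member's by +6.4 kcal/mol; that takes the difference from +1.3 kcal/mol to +1.2 kcal/mol: a change of 0.1 kcal/mol.

From 654 reactions of this class 542 pairs were formed and counted: this change of level shifts a reaction energy by 7.4 kcal/mol and the difference within a pair by 0.6 kcal/mol, median sizes; in eight pairs out of ten the difference changes by at most 1.2 kcal/mol; a lower member is named at B3LYP-D3(BJ)/def2-SVP in 389 pairs; at B3LYP-D3(BJ)/def2-TZVP that member stays lower in 358, gives way in none, and the call is too close in 31; the pairs counted for the class include this pair.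

Looking ahead to the next pair of this class, no correction is applied: the difference at B3LYP-D3(BJ)/def2-SVP is taken over at B3LYP-D3(BJ)/def2-TZVP, and eight times out of ten that misses by 1.2 kcal/mol or less; the lower member stays the lower in 358 of 389 pairs that can be ranked; for a single reaction energy the median shift is 7.4 kcal/mol: at least twice a difference's 0.6 kcal/mol; the accuracy of either level is not what these counts test.

This pair: a change of 0.1 kcal/mol in the difference, within the 1.2 kcal/mol that covers eight pairs in ten; the hydroxymethyl member stays the lower member, at B3LYP-D3(BJ)/def2-SVP and at B3LYP-D3(BJ)/def2-TZVP.

How often such an estimate holds was counted on some computed cases of the class; for further cases it may hold less often.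

With the geometries unchanged, a better level, ωB97M-V/def2-TZVP, gives reaction energies of -32.5 kcal/mol for the hydroxymethyl member and -31.1 kcal/mol for the methyl member.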